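Notes to self on one step, as drawn: `CC[S@@:2]([CH2:9][CH3:6])=[N:5]S(=O)(=O)c1cccc(F)c1>>[CH2:6]=[CH2:9].CC[S:2][NH:5]S(=O)(=O)c1cccc(F)c1`

The forecaster thought of N5 at once as an internal base, one that would reach for H6 on C6.

As drawn, from left to right, this step is a syn elimination of a sulfilimine over five centres, the nitrogen taking the beta hydrogen, giving an alkene and a sulfenamide.

Now the drawing itself. S2 carries two ethyl groups and a double bond to N5, and N5 carries the sulfonyl group with its meta-fluorophenyl ring. Only one ethyl group reacts. C9 is its carbon on sulfur, C6 is its methyl carbon, and H6 is one of the three hydrogens on C6. C9-S2 breaks, H6-C6 breaks, H6-N5 forms, S2-N5 drops to a single bond, and C6-C9 rises to a double bond. That gives the alkene `[CH2:6]=[CH2:9]`, and the other ethyl group stays on S2 in the sulfenamide `CC[S:2][NH:5]S(=O)(=O)c1cccc(F)c1`, with the former H6 now on N5.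

The forecaster argued that N5 should carry substantial negative charge, with the sulfur next to it positive. It reasoned that the sulfonyl group would draw electron density off N5 and make it a weaker base, which should raise the barrier somewhat. The forecaster thought that the positive sulfur and a weak carbon-sulfur bond would help C9-S2 break. H6 was thought to be a plain alkyl hydrogen with nothing to acidify it. The forecaster expected no stabilization from the alkene product, and it judged that the remote fluorine would hardly matter. Those points were expected to fix a single figure for the barrier.

The forecaster pictured C9-S2 and H6-C6 both stretched at the saddle point, with H6 somewhere between C6 and N5. It reasoned that the step would be moderately endothermic in electronic energy, and that the transition state would be neither early nor strongly late. The forecaster concluded that the transition state would be central.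

Now the calculation. What follows is electronic energy at ωB97M-V/def2-TZVP on geometries from B3LYP-D3(BJ)/def2-SVP in the gas phase, with each barrier counted from the reactant at its lowest located minimum, wherever nothing else is named.

How high is the climb? The calculation arrives at a barrier that comes to 35.2 kcal/mol above the reactant at its lowest located minimum, in electronic energy at ωB97M-V/def2-TZVP//B3LYP-D3(BJ)/def2-SVP in the gas phase. The blind forecast of 31.0 kcal/mol for the barrier in electronic energy above the reactant at its lowest located minimum at ωB97M-V/def2-TZVP//B3LYP-D3(BJ)/def2-SVP in the gas phase came out 4.2 kcal/mol too low.

The two sides of the equation are separated by a reaction energy of 7.9 kcal/mol between the separate, relaxed molecules of the two sides, in electronic energy at ωB97M-V/def2-TZVP//B3LYP-D3(BJ)/def2-SVP in the gas phase.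

On to the saddle point, bond by bond. The bond orders are of Wiberg's kind, in the IAO basis and the charges are IAO charges, at B3LYP-D3(BJ)/def2-SVP.

On the carbon side of H6, the optimised structures have H6-C6 measuring 1.10 Å at the reactant end of the path and H6-C6 measuring 1.30 Å at the transition state. The forecast of 1.35 Å for H6-C6 came out 0.05 Å too long, which counts as a hit.

At the sulfur, the path runs from C9-S2 measuring 1.83 Å at the reactant end of the path to C9-S2 measuring 2.42 Å at the transition state. The forecast of 2.30 Å for C9-S2 came out 0.12 Å too short, which counts as a hit.

The nitrogen side of H6 shows H6-N5 measuring 1.41 Å, against H6-N5 measuring 1.02 Å at the product end of the path.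

One torsion belongs with these lengths: the saddle point has an angle H6-C6-C9-S2 of -3° at the transition state.

What do the bond orders say at that same point? Of the two breaking bonds, the bond order of H6-C6 at the transition state, 0.52, is larger than that of C9-S2, 0.42. The bond to nitrogen has a bond order of 0.37 for H6-N5 at the transition state, and the carbon-carbon bond has a bond order of 1.38 for C6-C9.

Charges, each atom beside its own reactant value. Sulfur runs from S2 with a charge of 0.86 e at the reactant end of the path to S2 with a charge of 0.49 e at the transition state. Nitrogen runs from N5 with a charge of -0.99 e at the reactant end of the path to N5 with a charge of -0.82 e at the transition state. The hydrogen in transit runs from H6 with a charge of 0.15 e at the reactant end of the path to H6 with a charge of 0.20 e at the transition state. The carbon on sulfur runs from C9 with a charge of -0.33 e at the reactant end of the path to C9 with a charge of -0.22 e at the transition state, and its neighbour from C6 with a charge of -0.39 e at the reactant end of the path to C6 with a charge of -0.42 e at the transition state.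

How far has each bond come, then? H6-C6 has covered 46% of the way to its product bond order, and H6-N5 has covered 43% of the way to its product bond order. C9-S2 has covered 54% of the way to its product bond order. At the transition state, H6-C6 and H6-N5 are about equally far along, and along the path H6-C6 and H6-N5 change together.

As for the path itself, the path has a single stage. On average the three forming and breaking bonds stand at 48% of their change in bond order at the transition state.

Last item, the look of the saddle point: the blind forecast that the transition state would be central holds: the transition state is central.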